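`C[Si:7](C)(C)[N:5](c1cccc(F)c1)[CH:1]=[O:6]`

Which of the bonds Si7-O6 and Si7-N5 has to be made, and which has to be broken, in `C[Si:7](C)(C)[N:5](c1cccc(F)c1)[CH:1]=[O:6]>>C[Si:7](C)(C)[O:6]/[CH:1]=[N:5]/c1cccc(F)c1`?

As drawn, from left to right, this step is a 1,3-shift of a silyl group from nitrogen to oxygen. Si7-O6 is the new bond on the product side, and Si7-N5 is gone there.

What is the molecule on the left? It is a formamide. Its nitrogen N5 carries three groups: the formyl carbon C1, the trimethylsilyl group through Si7, and a phenyl ring with a fluorine meta to N5. C1 bears one hydrogen and is double-bonded to O6, and O6 has no other partner.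

What is the molecule on the right? It is a silyl formimidate, an isomer of the formamide. O6 links Si7 and C1 by single bonds. N5 has two neighbours, C1 and the fluorinated phenyl ring. The carbon-nitrogen double bond is drawn as the E isomer, with O6 and the ring on opposite sides of it.

What becomes of the two bonds at C1? N5-C1 rises to a double bond, and C1-O6 drops to a single bond.

What does Si7 carry on each side? It bears three methyl groups, with N5 as its fourth partner on the left and O6 on the right.

The energies are electronic, in the gas phase; one set of geometries, optimised at B3LYP-D3(BJ)/def2-SVP, serves both levels; a reaction energy is the difference between the reactant and the product, each at its lowest located minimum.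

For this step the calculation gives a reaction energy of 2.0 kcal/mol at B3LYP-D3(BJ)/def2-SVP and of 0.3 kcal/mol at ωB97M-V/def2-TZVP: the reaction energy shifts by -1.7 kcal/mol.

Within the class, over 198 counted steps, shifts run from -2.9 kcal/mol to -1.3 kcal/mol in eight cases of ten, with a median of -1.7 kcal/mol; this step is among those counted and lies inside that span.

For a further step of this class, its reaction energy at B3LYP-D3(BJ)/def2-SVP less 1.7 kcal/mol stands for the one at ωB97M-V/def2-TZVP, allowing 1.2 kcal/mol (how far that span reaches from its median); such a margin covers the move from one level to the other and says nothing of the error left at the second.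

Worked on this step, 2.0 kcal/mol less 1.7 kcal/mol makes 0.3 kcal/mol: the value at ωB97M-V/def2-TZVP, to the tenth.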